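The question: what happens, bond by bond and in energy, along the step `CC(C)C[C:3]1=[CH:4][CH2:6][C:1](=[O:9])[C@H:5]1C>>CC(C)C/[C:3]([CH:4]=[CH2:6])=[CH:5]/C.[C-:1]#[O+:9]`?

The reactant `CC(C)C[C:3]1=[CH:4][CH2:6][C:1](=[O:9])[C@H:5]1C` is a five-membered ring. Its carbonyl carbon C1 carries O9 and has two ring neighbours, C5 and C6. C5 bears a methyl group and one hydrogen, while C6 is a bare methylene. The other ring neighbour of C5 is C3, which bears the isobutyl group and is doubly bonded to C4. C4 carries one hydrogen and closes the ring through C6.

Comparing the two sides of the arrow gives the bond changes. C6-C1 and C5-C1 break, and these are the only two bonds that break. C1 leaves the ring with O9 as carbon monoxide, `[C-]#[O+]`, and the carbon-oxygen bond ends as the triple bond drawn there. The four carbons left behind make up the diene `[CH2:6]=[CH:4]/[C:3](=[CH:5]\C)CC(C)C`. In it, C3-C5 rises to a double bond, C6-C4 rises to a double bond, and C4-C3 drops to a single bond. C3 keeps the isobutyl group, C5 keeps its methyl group, and C6 ends as a methylene at the end of the chain.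

As drawn, from left to right, this step is a cheletropic loss of carbon monoxide from a cyclic ketone to a diene.

What would one expect from these structures alone? The forecaster expected one transition state and no intermediate, in a single continuous motion. It reasoned that the two bonds to C1 should not keep pace with each other. It argued that C5 with its methyl group would tolerate radical-like or partial positive character better than the bare methylene C6. The forecaster thought that the isobutyl group on C3 would reinforce the new double bond from C3 to C5. To the forecaster, the C5 end would gain more from early scission. The forecaster concluded that C5-C1 would stretch first and that C6-C1 would follow. The energy was expected to be a heavy price. The forecaster reasoned that trading two carbon-carbon single bonds for one pi bond and the triple bond of carbon monoxide would be costly. The forecaster assumed that the step would be uphill in electronic energy. From that it inferred a late transition state, displaced toward the product side with the bonds to C1 already long.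

From here on the answer rests on the calculation. Unless something else is named, an energy here is an electronic energy at B3LYP-D3(BJ)/def2-SVP in the gas phase, and a barrier is counted from the minimum at the reactant end of the path. Bond orders are Wiberg bond orders in the IAO basis and charges are IAO charges.

What to look at along the path is the pair of bonds that tie C1 to the ring. 4% into the stretch of the path in which the bonds change, the electronic energy at B3LYP-D3(BJ)/def2-SVP in the gas phase stands at 19.7 kcal/mol above the minimum at the reactant end of the path; C6-C1 is 1.66 Å long (bond order 0.88), C5-C1 is 1.59 Å long (0.90).

Where does the transition state lie? The transition state comes at 54% of the stretch of the path in which the bonds change. The saddle point stands at a barrier of 56.2 kcal/mol in electronic energy above the minimum at the reactant end of the path at B3LYP-D3(BJ)/def2-SVP in the gas phase. Evaluated again on the same geometry, the climb comes out as a barrier of 59.0 kcal/mol in electronic energy above the minimum at the reactant end of the path at ωB97M-V/def2-TZVP//B3LYP-D3(BJ)/def2-SVP in the gas phase. The blind forecast of 50.0 kcal/mol for the barrier in electronic energy above the minimum at the reactant end of the path at B3LYP-D3(BJ)/def2-SVP in the gas phase came out 6.2 kcal/mol too low.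

Next comes the form of the path as a whole. The blind forecast that the path would run in one stage holds: the path has a single stage. As for the place of the saddle point, the forecast that the transition state would be late holds: judged by how far the bond changes have come, the transition state is late.

Do the two bonds change together or one after the other? C6-C1 is half changed at 45% of the stretch of the path in which the bonds change, and C5-C1 is half changed at 50% of that stretch. The blind forecast that C5-C1 would change before C6-C1 along the path stays open: the calculation does not settle it.

Past the saddle point, the same two bonds to C1 remain the thing to look at. 73% into the stretch of the path in which the bonds change, the electronic energy at B3LYP-D3(BJ)/def2-SVP in the gas phase stands at 51.7 kcal/mol above the minimum at the reactant end of the path; C6-C1 is 2.44 Å long (bond order 0.15), C5-C1 is 2.29 Å long (0.20). At 73% of that stretch the path is not yet at its end: the energy there lies 21.7 kcal/mol above the minimum at the product end of the path. The step carries a 30.0 kcal/mol reaction energy in electronic energy between the minima at the two ends of the path at B3LYP-D3(BJ)/def2-SVP in the gas phase.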